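`FC(F)(F)[C:1]1=[CH:2][C@@H:5](c2ccccc2)[O:6]1>>FC(F)(F)[C:1](/[CH:2]=[CH:5]/c1ccccc1)=[O:6]`

`FC(F)(F)[C:1]1=[CH:2][C@@H:5](F)[O:6]1>>FC(F)(F)[C:1](/[CH:2]=[CH:5]/F)=[O:6]`

The two reactions drawn here belong to one class: read from left to right, each is a four-electron ring opening of a 2H-oxete.

Common to the phenyl member and the fluoro member is the whole of the reacting frame. Each reactant is a four-membered ring of three carbon atoms and one oxygen atom, with a double bond between two of the ring carbons. Around that ring the atoms run C1, C2, C5, O6: C1 carries the trifluoromethyl group and is double-bonded to C2, C2 carries a hydrogen atom, and C5 is a saturated carbon with one hydrogen atom, joined to the ring oxygen O6, which closes back onto C1. In both reactions one bond breaks, O6-C5, and no new bond forms between atoms that were apart. O6-C1 rises to a double bond, C2-C5 rises to a double bond, and C1-C2 drops to a single bond. The one group that is changed stands on C5, an atom of the bond that breaks: the phenyl member has a phenyl ring there, the fluoro member a fluorine atom. Each product is an open-chain trifluoromethyl ketone, drawn trans about C2-C5, with that same group still on C5.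

Both members' barriers are counted from the reactant at its lowest located minimum; no structure is optimised anew for either level: the geometries are those of B3LYP-D3(BJ)/def2-SVP; gaps of 1.0 kcal/mol or less are left uncalled; every barrier below is an electronic energy in the gas phase.

At B3LYP-D3(BJ)/def2-SVP the calculation gives 14.9 kcal/mol for the phenyl member and 17.7 kcal/mol for the fluoro member, a gap of 2.8 kcal/mol with the phenyl member as the lower.

At ωB97M-V/def2-TZVP the barrier is 19.1 kcal/mol for the phenyl member and 20.5 kcal/mol for the fluoro member: the phenyl member has the lower barrier, by 1.4 kcal/mol.

The phenyl member's barrier moves by +4.2 kcal/mol from B3LYP-D3(BJ)/def2-SVP to ωB97M-V/def2-TZVP, the fluoro member's by +2.8 kcal/mol: the gap (the fluoro member's barrier less the phenyl member's) goes from +2.8 kcal/mol to +1.4 kcal/mol and so moves by 1.4 kcal/mol.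

With 368 pairs of 264 reactions of this class counted, a gap moves by 0.3 kcal/mol in the median where a barrier moves by 3.5 kcal/mol (sizes alone), and by 1.5 kcal/mol or less in eight pairs of ten; of the 296 pairs whose gap is called at B3LYP-D3(BJ)/def2-SVP, the order at ωB97M-V/def2-TZVP is the same in 279, the reverse in none and too close to call in 17; this pair is among those counted.

As for a further pair of this class, the gap at ωB97M-V/def2-TZVP is estimated as the gap at B3LYP-D3(BJ)/def2-SVP, plus or minus 1.5 kcal/mol in eight cases of ten; a barrier by itself moves by 3.5 kcal/mol in the median, at least twice as far as a gap (0.3 kcal/mol); these numbers leave aside how near either level comes to the truth.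

With 1.4 kcal/mol, the move of this pair's gap lies within the allowance of 1.5 kcal/mol; the phenyl member has the lower barrier at B3LYP-D3(BJ)/def2-SVP and at ωB97M-V/def2-TZVP alike: the order holds.

How often such an estimate holds was counted on some computed cases of the class; for further cases it may hold less often.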